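A student asks: when these two molecules meet, which end of one joins which end of the other, and does the calculation separate the two ways of joining them?

Start with the ring of five atoms that the reacting atoms form at the transition state, and let us see where those atoms come from. Three come from `[CH:4]#[N+:7][NH-:9]`: C4, N7 and N9, a chain with a formal positive charge on N7 and a formal negative charge on N9. The other two come from `C[C:6](C)=[CH:3]C1CCCC1`: C3, which carries the cyclopentyl ring, and C6, which carries the two methyl groups, with a double bond between them. The ends of the chain are C4 and N9, and the ends of the double bond are C3 and C6. Two pairings are open to them, and each pairing is one path.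

Take the methyl-bearing carbon at nitrogen path, `[CH:4]#[N+:7][NH-:9].C[C:6](C)=[CH:3]C1CCCC1>>C[C:6]1(C)[NH:9][N:7]=[CH:4][C@@H:3]1C1CCCC1`. Here C4-C3 forms and N9-C6 forms. The product, `C[C:6]1(C)[NH:9][N:7]=[CH:4][C@@H:3]1C1CCCC1`, has a ring of five atoms in which the carbon with the two methyl groups is bound to N9. Now the methyl-bearing carbon at carbon path, `[CH:4]#[N+:7][NH-:9].C[C:6](C)=[CH:3]C1CCCC1>>C[C:6]1(C)[CH:4]=[N:7][NH:9][C@@H:3]1C1CCCC1`. Here C4-C6 forms and N9-C3 forms. Its product, `C[C:6]1(C)[CH:4]=[N:7][NH:9][C@@H:3]1C1CCCC1`, also has a ring of five atoms, and now the carbon with the two methyl groups is bound to C4, while the carbon with the cyclopentyl ring is bound to N9. On both paths C3-C6 drops to a single bond. C4-N7, drawn triple in `C#[N+][NH-]`, is drawn double in each product.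

One convention to keep in mind: bond orders are Wiberg bond orders in the IAO basis, at B3LYP-D3(BJ)/def2-SVP. The fork leaves us with three questions. How far has each path come at its transition state? How high is each barrier? And can the calculation name one path ahead of the other?

Begin at the saddle point of the methyl-bearing carbon at nitrogen path. The optimised structure there has 2.31 Å for C4-C3 and 2.44 Å for N9-C6 at the transition state of the methyl-bearing carbon at nitrogen path. Turn to the saddle point of the methyl-bearing carbon at carbon path, where the atoms are paired the other way round. Its geometry shows 2.27 Å for C4-C6 and 2.48 Å for N9-C3 at the transition state of the methyl-bearing carbon at carbon path. Look at what the labels tell you: in each path one of the two distances is a carbon-carbon contact and the other a nitrogen-carbon contact, and the carbon that meets C4 on one path is the carbon that meets N9 on the other.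

Where do these structures stand on the way from reactants to products? The transition state is early in both paths. And the progress of the bonds? The two paths are about the same in the mean share of their change in bond order that the two forming bonds have made and the synchronicity, all at the transition state.

Now the height of each path. What follows is electronic energy at ωB97M-V/def2-TZVP on geometries from B3LYP-D3(BJ)/def2-SVP in the gas phase, with each barrier counted from the separated molecules, wherever nothing else is named. Set side by side, the barrier in electronic energy above the separated molecules at ωB97M-V/def2-TZVP//B3LYP-D3(BJ)/def2-SVP in the gas phase on the methyl-bearing carbon at nitrogen path, 10.3 kcal/mol, and that on the methyl-bearing carbon at carbon path, 10.9 kcal/mol, are about the same. Put as a single gap, the barrier in electronic energy above the separated molecules at ωB97M-V/def2-TZVP//B3LYP-D3(BJ)/def2-SVP in the gas phase of the methyl-bearing carbon at carbon path and that of the methyl-bearing carbon at nitrogen path lie 0.6 kcal/mol apart, which counts as about the same. That brings us to your last question: the methyl-bearing carbon at nitrogen path and the methyl-bearing carbon at carbon path lie too close to name a winner.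

What about the other end of each path, the two products? The reaction energy in electronic energy between the separate, relaxed molecules of the two sides at ωB97M-V/def2-TZVP//B3LYP-D3(BJ)/def2-SVP in the gas phase on the methyl-bearing carbon at nitrogen path, -68.6 kcal/mol, and that on the methyl-bearing carbon at carbon path, -68.1 kcal/mol, are about the same. A final look goes to the method that supplied the geometries: the barrier in electronic energy above the separated molecules at B3LYP-D3(BJ)/def2-SVP in the gas phase on the methyl-bearing carbon at nitrogen path, 6.7 kcal/mol, and that on the methyl-bearing carbon at carbon path, 7.4 kcal/mol, are about the same.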